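The bonds to be made in `[CH:3]#[N+:1][NH-:9].Fc1cccc([CH:7]=[O:4])c1>>Fc1cccc([C@H:7]2[NH:9][N:1]=[CH:3][O:4]2)c1` are C3-O4 and N9-C7. No bond breaks outright in the drawing: O4-C7 drops to a single bond, and C3-N1, triple on the left, stands as a double bond on the right. N1 stays bonded to N9, which carries its hydrogen on both sides. The three-atom chain C3, N1, N9 has a formal positive charge on N1 and a formal negative charge on N9, and the drawn product carries neither. Its partner is an aldehyde: C7 holds a hydrogen and a benzene ring with fluorine in the meta position, and O4 is the carbonyl oxygen. C3 at one end of the chain bonds to O4, and N9 at the other end bonds to C7. The step drawn here, read from left to right, is a 1,3-dipolar cycloaddition of a nitrile imine to a carbonyl group. At the saddle point the reacting atoms form a ring of five atoms: C3, N1, N9, C7 and O4.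

That saddle point and the minima on both sides were optimised at B3LYP-D3(BJ)/def2-SVP, and each of the three other levels here is a single point on those geometries. How high is the barrier to forming C3-O4 and N9-C7? How far does that number differ from one level to another on the same structures? And what does the energy of the whole step come to at each level?

The setting, unless another is named: electronic energy, B3LYP-D3(BJ)/def2-SVP, the gas phase, with a barrier measured from the separated molecules. The differences come first, each counted from the level of the optimisation. Going from B3LYP-D3(BJ)/def2-SVP to M06-2X/6-31G(d)//B3LYP-D3(BJ)/def2-SVP, in electronic energy in the gas phase, moves the barrier, counted from the separated molecules, by 0.7 kcal/mol: the two values count as about the same. The two remaining levels share one basis set. For the first of these, going from B3LYP-D3(BJ)/def2-SVP to ωB97M-V/def2-TZVP//B3LYP-D3(BJ)/def2-SVP, in electronic energy in the gas phase, raises the barrier, counted from the separated molecules, by 1.6 kcal/mol. For the second, going from B3LYP-D3(BJ)/def2-SVP to ωB97X-D/def2-TZVP//B3LYP-D3(BJ)/def2-SVP, in electronic energy in the gas phase, raises the barrier, counted from the separated molecules, by 4.5 kcal/mol. Now the barriers themselves, in the same order, beginning with the level of the optimisation. The optimised structures give a 6.4 kcal/mol barrier at B3LYP-D3(BJ)/def2-SVP in the gas phase, in electronic energy, above the separated molecules. The first single point returns a 7.1 kcal/mol barrier at M06-2X/6-31G(d)//B3LYP-D3(BJ)/def2-SVP in the gas phase, in electronic energy, above the separated molecules. Next stands an 8.0 kcal/mol barrier at ωB97M-V/def2-TZVP//B3LYP-D3(BJ)/def2-SVP in the gas phase, in electronic energy, above the separated molecules. The third single point gives a 10.9 kcal/mol barrier at ωB97X-D/def2-TZVP//B3LYP-D3(BJ)/def2-SVP in the gas phase, in electronic energy, above the separated molecules.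

The two ends of the step remain, taken in the same order of levels. For the optimised structures the calculation finds a -46.0 kcal/mol reaction energy at B3LYP-D3(BJ)/def2-SVP in the gas phase, in electronic energy, between the separate, relaxed molecules of the two sides. The first single point returns a -57.2 kcal/mol reaction energy at M06-2X/6-31G(d)//B3LYP-D3(BJ)/def2-SVP in the gas phase, in electronic energy, between the separate, relaxed molecules of the two sides. Next stands a -53.5 kcal/mol reaction energy at ωB97M-V/def2-TZVP//B3LYP-D3(BJ)/def2-SVP in the gas phase, in electronic energy, between the separate, relaxed molecules of the two sides. The third single point gives a -49.9 kcal/mol reaction energy at ωB97X-D/def2-TZVP//B3LYP-D3(BJ)/def2-SVP in the gas phase, in electronic energy, between the separate, relaxed molecules of the two sides.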